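Question: how high is the barrier of the hydrogen shift in `Fc1cc(F)cc([C@H:1]2[CH:3]=[CH:8][CH:5]=[CH:6]C2)c1`, and how does the quoted number depend on the way it is counted?

Read the drawn structures. C1 is a saturated ring carbon that bears H1 and the difluorophenyl group. On one side it is joined to C3, the start of the diene C3, C8, C5, C6; on the other side a methylene group links it to C6. In the step H1-C1 breaks and H1-C6 forms. C1-C3 rises to a double bond and C3-C8 drops to a single bond. C8-C5 rises to a double bond and C5-C6 drops to a single bond. The product `Fc1cc(F)cc([C:1]2=[CH:3][CH:8]=[CH:5][CH2:6]C2)c1` has the aryl group on a carbon of the diene, and C6 is now saturated.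

The forecaster reasoned that the aryl ring, cut off from the diene at the start, would become conjugated with it in the product. It thought that this, with the added substitution of the new double bond, should make the product the more stable side, and that a twist between aryl ring and diene would limit the gain. For the barrier, the forecaster argued that a six-membered ring would bring the two termini together only with difficulty. It expected the aryl group at C1 to stabilise the transition state somewhat, with the remote fluorines of no account, so that the barrier should lie somewhat below that of the unsubstituted ring.

As convention, the level is ωB97M-V/def2-TZVP//B3LYP-D3(BJ)/def2-SVP in the gas phase and the energies are given in electronic energy, unless something else is named; a barrier is counted from the reactant at its lowest located minimum. The saddle point then stands for a barrier of 41.2 kcal/mol in electronic energy above the reactant at its lowest located minimum at ωB97M-V/def2-TZVP//B3LYP-D3(BJ)/def2-SVP in the gas phase. On this height, the blind forecast of 36.0 kcal/mol for the barrier in electronic energy above the reactant at its lowest located minimum at ωB97M-V/def2-TZVP//B3LYP-D3(BJ)/def2-SVP in the gas phase came out 5.2 kcal/mol too low. The blind forecast of -4.0 kcal/mol for the reaction energy in electronic energy between the separate, relaxed molecules of the two sides at ωB97M-V/def2-TZVP//B3LYP-D3(BJ)/def2-SVP in the gas phase came out 0.6 kcal/mol too low, which counts as a hit.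

Now the kind of energy. Adding the zero-point energy leads to a barrier of 37.7 kcal/mol in electronic energy with zero-point energy above the reactant at its lowest located minimum at ωB97M-V/def2-TZVP//B3LYP-D3(BJ)/def2-SVP in the gas phase. The thermal terms lead to a barrier of 37.4 kcal/mol in enthalpy above the reactant at its lowest located minimum at ωB97M-V/def2-TZVP//B3LYP-D3(BJ)/def2-SVP in the gas phase. With the entropy included, the calculation has a barrier of 38.3 kcal/mol in free energy (harmonic, 1 atm) above the reactant at its lowest located minimum at ωB97M-V/def2-TZVP//B3LYP-D3(BJ)/def2-SVP in the gas phase. In the treatment of low modes after Grimme, the entropy of each vibration lies between that of a harmonic oscillator and that of a free rotor, closer to the rotor the softer the vibration, while zero-point energy and enthalpy stay harmonic. This treatment yields a barrier of 38.0 kcal/mol in free energy (low modes after Grimme, 1 atm) above the reactant at its lowest located minimum at ωB97M-V/def2-TZVP//B3LYP-D3(BJ)/def2-SVP in the gas phase. With the other standard state, the harmonic value is a barrier of 38.3 kcal/mol in free energy (harmonic, 1 M) above the reactant at its lowest located minimum at ωB97M-V/def2-TZVP//B3LYP-D3(BJ)/def2-SVP in the gas phase.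

Next the level of theory, on the same geometries: the barrier in electronic energy above the reactant at its lowest located minimum in the gas phase, always with the saddle point and the minima on both sides as optimised at B3LYP-D3(BJ)/def2-SVP, comes to 38.8 kcal/mol at B3LYP-D3(BJ)/def2-SVP, 41.2 kcal/mol at ωB97X-D/def2-SVP, 41.6 kcal/mol at ωB97X-D/def2-TZVP and 41.2 kcal/mol at ωB97M-V/def2-TZVP. Against the geometry's own level, in electronic energy in the gas phase, the change from B3LYP-D3(BJ)/def2-SVP to ωB97X-D/def2-SVP//B3LYP-D3(BJ)/def2-SVP raises the barrier, counted from the reactant at its lowest located minimum, by 2.3 kcal/mol. With the other basis set, in electronic energy in the gas phase, the change from B3LYP-D3(BJ)/def2-SVP to ωB97X-D/def2-TZVP//B3LYP-D3(BJ)/def2-SVP raises the barrier, counted from the reactant at its lowest located minimum, by 2.7 kcal/mol.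

The medium comes at the end. Going from the gas phase to a conductor-like polarizable continuum model of toluene at B3LYP-D3(BJ)/def2-SVP, in electronic energy, moves the barrier, counted from the reactant at its lowest located minimum, by 0.0 kcal/mol, which counts as about the same. Going from the gas phase to a conductor-like polarizable continuum model of acetonitrile at B3LYP-D3(BJ)/def2-SVP, in electronic energy, moves the barrier, counted from the reactant at its lowest located minimum, by 0.1 kcal/mol, which counts as about the same.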